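Which bonds change when this cyclobutanone comes apart, and how high is the barrier?

Let us start from the drawing and read what sits on each carbon: `CCC[C@H:8]1[CH2:2][C:7](=O)[CH2:3]1>>CCC[CH:8]=[CH2:3].O=[C:7]=[CH2:2]`. The reactant, `CCC[CH:8]1[CH2:2][C:7](=O)[CH2:3]1`, has a carbonyl group at C7, a propyl chain at C8, and plain methylene groups at C2 and C3. As drawn, from left to right, this step is a [2+2] cycloreversion of a cyclobutanone to a ketene and an alkene.

Take the ring of the reactant atom by atom. It has four members, all of them carbon. C7 is bonded to C2 and C3 and bears the oxygen through a double bond, with no hydrogen on it. C2 and C3 each carry two hydrogens, and each stands between C7 and C8. C8 is bonded to C2 and C3, and it bears one hydrogen and the propyl chain, three carbons long, joined through its terminal carbon. C8 and C7 share no bond.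

That makes four ring bonds, and all four change. C2-C8 breaks, and C3-C7 breaks. These two bonds share no atom. The other two ring bonds, C2-C7 and C8-C3, each rise to a double bond. No hydrogen changes its carbon, the oxygen stays on C7, and the propyl chain stays on C8, with none of its own bonds among those that change.

One molecule on the left gives two on the right, and the ring is gone. C7 now holds double bonds to both oxygen and C2, with C2 a methylene end: this is the ketene, `C=C=O`. C8 holds a double bond to C3 and keeps its hydrogen and propyl chain, with C3 a methylene end: this is the alkene, `C=CCCC`.

Counted from the reactant at its lowest located minimum; in this class one molecule passes through the saddle point; all at B3LYP-D3(BJ)/def2-SVP in the gas phase, the geometries and harmonic frequencies too. Vibrations keep half a quantum each even at absolute zero: the zero-point energy; its change on the way to the saddle point goes into the barrier. 46.0 kcal/mol in electronic energy, 44.0 kcal/mol with zero-point energy: a correction of -2.0 kcal/mol. 44 reactions counted for the class: a median correction of -2.2 kcal/mol, four in five between -2.6 kcal/mol and -2.0 kcal/mol. A margin of 0.4 kcal/mol around the electronic barrier less 2.2 kcal/mol took in at least four in five of these reactions: keep it for a further reaction. For this reaction the median correction gives 43.8 kcal/mol, the computed barrier 44.0 kcal/mol: a gap of 0.2 kcal/mol, inside the margin.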